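`[CH:9]#[N+:8][O-:5].COC(=O)[C:3]1=[CH:6]CCCC1=O`

Groups as drawn. On the ring alkene, C3 carries the methyl ester group and is also bonded to the ring ketone carbon, so it has two carbonyl carbons attached, one outside the ring and one inside it, and no hydrogen. C6, its double-bond partner, carries one hydrogen and is bonded to a ring methylene. On the other molecule, C9 carries one hydrogen and its only other neighbour is N8.

Now the two molecules whole. `[CH:9]#[N+:8][O-:5]` is the parent nitrile oxide: a chain of three heavy atoms, with C9 triple-bonded to N8, a formal positive charge on N8 and a formal negative charge on O5. Its only substituent is the hydrogen on C9. `COC(=O)[C:3]1=[CH:6]CCCC1=O` is a cyclohexenone with a six-membered all-carbon ring: C3, C6, three methylenes in a row, and the ketone carbon, which closes back onto C3.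

The three-atom chain adds across the ring double bond. C9-C6 forms, joining the chain's carbon end to the alkene carbon that bears hydrogen, and O5-C3 forms, joining its oxygen end to the alkene carbon that bears the ester. C6-C3 drops to a single bond, and C9-N8 ends up drawn as a double bond. Nothing breaks as drawn, and the formal charges on N8 and O5 are gone.

The product is `COC(=O)[C@:3]12[O:5][N:8]=[CH:9][C@H:6]1CCCC2=O`, a bicycle. Its new five-membered isoxazoline ring runs C3, O5, N8, C9, C6 and shares the C3-C6 bond with the six-membered carbocycle. The methyl ester group stays on C3, which now has four non-hydrogen neighbours: O5, C6, the ester carbon and the ketone carbon. The ketone stays in the carbocycle beside C3, along with the three methylenes. C6 keeps its hydrogen, and C9 keeps its own.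

51 reactions that we have computed ourselves make up a card of this reaction's class: each, as drawn, a 1,3-dipolar cycloaddition of a nitrile oxide to an alkene, each with a path that joins its two ends; all of them pair a nitrile oxide with a cyclic enone, and vary in the group on the nitrile oxide's carbon and in the group on the double-bond carbon beside the carbonyl carbon of the cyclohexenone. The level is ωB97M-V/def2-TZVP//B3LYP-D3(BJ)/def2-SVP in the gas phase, the energies are electronic, and a barrier counts from the separated molecules. Eight of ten barriers of the card lie between 8.6 kcal/mol and 14.5 kcal/mol; the median is 12.2 kcal/mol. With each member left out in turn, the median of the others misses its barrier by 2.0 kcal/mol on the mean and comes within two kcal/mol for 57% of them. The card's estimate for this reaction, made without it, comes to 12.1 kcal/mol. Computed for this reaction itself, the barrier is 13.4 kcal/mol. This barrier lies inside the span in which eight of ten of the card's barriers lie. The estimate missed by 1.3 kcal/mol, too low; that is smaller than the card's mean error of 2.0 kcal/mol. At the saddle point, C9-C6 measures 2.12 Å to 2.28 Å in eight of ten of the card's reactions, 2.21 Å by the card's estimate and 2.07 Å in the calculation; O5-C3 measures 2.20 Å to 2.56 Å in eight of ten of the card's reactions, 2.31 Å by the card's estimate and 2.47 Å in the calculation. The saddle point is early, judged by how far the bond changes have come.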